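`[CH:1]#[N+:4][NH-:3].COC(=O)OC[C:9]#[CH:5]`

The ring to watch has five atoms: C1, N4 and N3 from one partner, C5 and C9 from the other. Here is the step as drawn: `[CH:1]#[N+:4][NH-:3].COC(=O)OC[C:9]#[CH:5]>>COC(=O)OC[c:9]1[nH:3][n:4][cH:1][cH:5]1`. As drawn, from left to right, this step is a 1,3-dipolar cycloaddition of a nitrile imine to an alkyne.

Anyone who has to make this ring starts by reading the drawing. In the left partner, C1 carries one hydrogen and is drawn with a triple bond to N4. N4 bears the formal positive charge. N3 hangs on N4, carries one hydrogen and bears the formal negative charge. In the right partner, C5 is the end carbon of the triple bond and has one hydrogen. C9 is the inner carbon of that triple bond and carries the side chain: a methylene, an oxygen, a carbonyl carbon, a second oxygen and a methyl group. No bond in that chain is marked as forming or breaking.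

Two bonds must form to close the ring. C1-C5 forms between two carbons, and N3-C9 forms on the opposite side. On the right of the arrow, N3 still has its hydrogen, and C9 carries the side chain right beside N3. C1-N4 and C5-C9, both drawn triple on the left, are now bonds of the ring.

For the numbers that come, unless something else is named, an energy here is an electronic energy at B3LYP-D3(BJ)/def2-SVP in the gas phase and a barrier is counted from the complex of the two partners. Bond orders are Wiberg bond orders in the IAO basis and charges are IAO charges.

Where on the path does the transition state lie? The transition state is reached at 19% of the stretch of the path in which the bonds change. The pair of atoms to look at there are C1 with C5 and N3 with C9. 19% into the stretch of the path in which the bonds change, the electronic energy at B3LYP-D3(BJ)/def2-SVP in the gas phase stands at 8.1 kcal/mol above the complex of the two partners; C1-C5 is 2.29 Å long (bond order 0.25), N3-C9 is 2.47 Å long (0.17).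

How high is the climb? In the calculation it comes out as an 8.1 kcal/mol barrier at B3LYP-D3(BJ)/def2-SVP in the gas phase, in electronic energy, above the complex of the two partners. A second method gives a 10.1 kcal/mol barrier at ωB97M-V/def2-TZVP//B3LYP-D3(BJ)/def2-SVP in the gas phase, in electronic energy, above the complex of the two partners.

How far have the forming bonds come at the transition state? The two forming bonds have made 15% of their change in bond order at the transition state, on average: by that measure (under 40% early, over 60% late) it is early; where it lies on the way, in per cent of the stretch, is another measure. The path runs in one stage.

Then turn back to C1-C5 and N3-C9, the two new bonds of the ring. 74% into the stretch of the path in which the bonds change, the electronic energy at B3LYP-D3(BJ)/def2-SVP in the gas phase stands at 52.8 kcal/mol below the complex of the two partners; C1-C5 is 1.53 Å long (bond order 1.09), N3-C9 is 1.85 Å long (0.87). The path goes on beyond the point at 74% of that stretch: the energy there is still 59.3 kcal/mol above the minimum at the product end of the path. For the whole step the calculation gives a -112.1 kcal/mol reaction energy at B3LYP-D3(BJ)/def2-SVP in the gas phase, in electronic energy, between the minima at the two ends of the path.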